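Which bonds change in the step `C/[C:8](C[CH:3](N)[CH:2]=O)=[CH:1]\N>>C[C:8]1([CH:1](N)[CH:2]=O)C[CH:3]1N`, and how high is its barrier?

Two carbon-carbon bonds have to be made, C3-C8 and C2-C1, and one has to be broken, C3-C2; C8-C1 drops to a single bond. What is called its class here: steps of two public data sets, computed anew, whose bonds form, break and change in order between the same elements and in the same pattern as this one's.

The reactant is a neutral open-chain aldehyde with an enamine unit in the same molecule. Its backbone runs through five carbon atoms: C1, C8, an unlabelled methylene carbon, C3 and C2. C1 is an alkene carbon with an amino group and one hydrogen, and its double bond goes to C8. C8, the other alkene carbon, carries a methyl group and the methylene carbon, which links it to C3. C3 is a saturated carbon with a second amino group, one hydrogen and C2. C2 is the aldehyde carbon, with its oxygen and one hydrogen.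

The aldehyde group is the unit that changes its place: C2 is bound to C3 in the reactant and to C1 in the product. No hydrogen changes its carbon, and both amino groups and the methyl group stay on the atoms that carry them. The reacting atoms C1, C2, C3 and C8 form a ring of four atoms at the saddle point.

The product is a neutral cyclopropane. Its new three-membered ring consists of C3, C8 and the methylene carbon. C3, a ring carbon, now bears its amino group and one hydrogen; C8 bears the methyl group and C1; and C1, now saturated, bears its amino group, one hydrogen and the aldehyde carbon C2.

Barriers from the minimum at the reactant end of the path, in electronic energy, in the gas phase, on geometries optimised at B3LYP-D3(BJ)/def2-SVP. This step's barrier reads 71.5 kcal/mol at M06-2X/def2-TZVP and 70.7 kcal/mol at ωB97M-V/def2-TZVP, a move by -0.8 kcal/mol. Among the 256 steps of its class computed alike the median move is +0.8 kcal/mol; between -0.4 kcal/mol and +2.1 kcal/mol lie eight of ten: this step lies under the lower end of that span. A next step of this class computed alike: its barrier at M06-2X/def2-TZVP plus the class's median, give or take 1.3 kcal/mol, is what to expect at ωB97M-V/def2-TZVP: it held in eight of ten or more of these steps. On this step itself 71.5 kcal/mol with the median added gives 72.3 kcal/mol, 1.6 kcal/mol from the 70.7 kcal/mol at ωB97M-V/def2-TZVP: outside that allowance; with nothing added the two barriers lie 0.8 kcal/mol apart; this step is itself among the 256 steps counted.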